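`CC[C:4]1=[CH:7][CH2:8][C:3](=O)[O:9][C@@H:2]1C`

An ethyl group on C4 and a methyl group on C2 are the two alkyl substituents of the ring in `CC[C:4]1=[CH:7][CH2:8][C:3](=O)[O:9][C@@H:2]1C>>CC/[C:4]([CH:7]=[CH2:8])=[CH:2]\C.O=[C:3]=[O:9]`. As drawn, from left to right, this step is a retro-hetero-Diels-Alder loss of carbon dioxide from a 3,6-dihydro-2-pyranone to a diene. The reactant `CC[C:4]1=[CH:7][CH2:8][C:3](=O)[O:9][C@@H:2]1C` is a six-membered ring of five carbon atoms and one oxygen atom, O9. Around the ring, C2 is joined to O9, O9 to C3, C3 to C8, C8 to C7, C7 to C4, and C4 to C2. C3 is the carbonyl carbon of a cyclic ester: it bears an exocyclic oxygen atom and is bonded to O9 and to C8. C8 is a methylene group between C3 and C7. C7 bears one hydrogen atom and is joined to C4 by the one carbon-carbon double bond of the ring. C4 carries the ethyl group and bears no hydrogen atom. C2 is a stereocentre with a hydrogen atom, the methyl group, O9 and C4 as its four neighbours. Two bonds break, and both are ring bonds: C8-C3 and C2-O9. O9-C3 rises to a double bond, and C3 leaves with both its oxygen atoms as `O=C=O`. C7-C4 drops to a single bond. C8-C7 rises to a double bond, and C4-C2 rises to a double bond. The new molecule `CC/[C:4]([CH:7]=[CH2:8])=[CH:2]\C` is an open-chain diene: C8 is now a terminal methylene end, C7 bears its one hydrogen atom, C4 keeps the ethyl group, and C2 holds the methyl group and one hydrogen atom. Counted from the reactant at its lowest located minimum; in this class one molecule passes through the saddle point; all at B3LYP-D3(BJ)/def2-SVP in the gas phase, the geometries and harmonic frequencies too. Added here is the change in zero-point energy, the energy that a molecule's vibrations keep even at absolute zero. A correction of -2.6 kcal/mol leads from 36.9 kcal/mol in electronic energy to 34.3 kcal/mol with zero-point energy. Over 491 counted reactions of the class: a median of -2.5 kcal/mol, -2.8 kcal/mol to -2.1 kcal/mol for four in five. What to try on a further reaction of the class: take off 2.5 kcal/mol, allow a margin of 0.4 kcal/mol; at least four cases in five stayed inside that. 36.9 kcal/mol less 2.5 kcal/mol leaves 34.4 kcal/mol; computed: 34.3 kcal/mol; the gap, 0.1 kcal/mol, lies inside the margin.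

How often such an estimate holds was counted on some computed cases of the class; for further cases it may hold less often.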